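The reaction `C/[N+:8]([CH2-:6])=[CH:3]\C#N.[CH2:1]=[CH2:2]>>C[N:8]1[CH2:6][CH2:2][CH2:1][C@@H:3]1C#N` has to make the bonds C3-C1 and C6-C2, and it breaks no bond outright. As drawn, from left to right, this step is a 1,3-dipolar cycloaddition of an azomethine ylide to an alkene. The azomethine ylide `[CH2-:6]/[N+:8](C)=[CH:3]/C#N` carries a positive formal charge on N8 and a negative formal charge on C6, a methylene end. N8 is doubly bonded to C3, the ylide's other reacting carbon, and the cyano group stands on C3. N8 also bears a methyl group. The alkene `[CH2:1]=[CH2:2]` is ethylene, unsubstituted, with C1 and C2 as its two methylene carbons. On the product side stands one neutral molecule, `C[N:8]1[CH2:6][CH2:2][CH2:1][C@@H:3]1C#N`, a five-membered ring made up of N8, C6, C2, C1 and C3. C1-C2 drops to a single bond, and the double bond between nitrogen and C3 becomes a single bond, with both formal charges gone. C3 is a stereocentre in the product, drawn with one configuration. In this class two molecules become one; everything here is at B3LYP-D3(BJ)/def2-SVP in the gas phase, the geometries and harmonic frequencies too; for both reaction energies the reactant side's energy is taken off the product side's: a difference between the separate, relaxed molecules of the two sides; free energies are for ideal gases at 298.15 K, each species at 1 atm. This step's reaction energy is -59.4 kcal/mol in electronic energy and -42.3 kcal/mol in free energy: a correction of +17.1 kcal/mol. The entropy term alone comes to +12.8 kcal/mol: the product is one molecule where two moved and turned freely, and that motion is now vibration; the rest of the correction, +4.3 kcal/mol, is zero-point energy and thermal enthalpy. For the 22,021 computed steps of whatever class in which two molecules become one, the largest with 28 non-hydrogen atoms, the correction has a median of +18.1 kcal/mol, and four in five lie between +16.1 kcal/mol and +19.7 kcal/mol; a step of an unknown class can go by this: add 18.1 kcal/mol to its electronic reaction energy, give or take 2.0 kcal/mol. That margin comes from the classes counted, most of them cycloadditions, and does not hold for every class: many steps that join two molecules add only about 15 kcal/mol. Among 449 counted steps of this class the median correction is +18.7 kcal/mol; +17.6 kcal/mol to +19.7 kcal/mol holds four in five; this step's own correction lies under that range. With the class known, add 18.7 kcal/mol to a further step's electronic reaction energy to get the one in free energy, with a margin of 1.1 kcal/mol (how far that range reaches from its median); such a margin covers the correction alone and says nothing of how accurate either reaction energy is. For this step the count of molecules alone leads to -41.3 kcal/mol, the calculation to -42.3 kcal/mol: a gap of 1.0 kcal/mol, inside the count's margin of 2.0 kcal/mol. The class's rule, worked likewise: -59.4 kcal/mol plus 18.7 kcal/mol gives -40.7 kcal/mol, 1.6 kcal/mol from the computed -42.3 kcal/mol, outside the class's margin of 1.1 kcal/mol; here the coarser rule comes nearer.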